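`C/[C:4](O)=[N:6]/[CH:7]=[CH2:3]`

The forecaster reasoned that the conjugated chain from C3 through C7 and N6 to C4 would close upon itself as a four-electron ring closure. The starting material is `C=C/N=C(/C)O`, written with labels as `C/[C:4](O)=[N:6]/[CH:7]=[CH2:3]`, and the ring it gives is `C[C:4]1(O)[CH2:3][CH:7]=[N:6]1`. As drawn, C4-C3 forms, C7-C3 drops to a single bond, C7-N6 rises to a double bond, and C4-N6 drops to a single bond. C4 carries a methyl group and a hydroxyl group on both sides of the arrow, and the reacting atoms make up a ring of four.

The forecaster argued that the two chain ends would have to rotate in the same sense while the chain bends toward a small ring. It reasoned that the ring should give up the conjugation of the open chain, and that the nitrogen atom in the chain should steady the open form against the closed one. The forecaster held that the methyl and hydroxyl groups would lend the developing bond no help. The closure was therefore expected to cost energy overall and to demand a high climb. The forecaster inferred that a closure of this kind should have a late transition state, and that the chain ends would by then stand well inside their starting separation.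

The geometry comes next. The calculation locates a saddle point with a single imaginary frequency of 688i cm-1, and the path has a single stage. At that point the calculation gives a C4-C3 distance of 2.17 Å at the transition state, against a C4-C3 distance of 1.58 Å at the product end of the path. For the electronic description a convention is needed: by bond order is meant the Wiberg bond order in the IAO basis, by charge the IAO charge, at B3LYP-D3(BJ)/def2-SVP. The calculation gives a bond order of 0.49 for C4-C3 at the transition state, and C4-C3 stands at 49% of its change in bond order. The other bonds of the ring appear with a bond order of 1.32 for C7-C3, a bond order of 1.59 for C7-N6 and a bond order of 1.24 for C4-N6. At the two chain ends the calculation puts -0.33 e on C3 at the reactant end of the path and 0.36 e on C4. At the saddle point it gives -0.43 e on C3 at the transition state and 0.39 e on C4.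

What remains is the height of the path, and here a second convention applies: unless something else is named, an energy here is an electronic energy at ωB97M-V/def2-TZVP on geometries from B3LYP-D3(BJ)/def2-SVP in the gas phase, and a barrier is counted from the minimum at the reactant end of the path. For the closure the calculation gives a barrier of 49.8 kcal/mol in electronic energy above the minimum at the reactant end of the path at ωB97M-V/def2-TZVP//B3LYP-D3(BJ)/def2-SVP in the gas phase. For the ring set against the open chain it gives a reaction energy of 11.4 kcal/mol in electronic energy between the minima at the two ends of the path at ωB97M-V/def2-TZVP//B3LYP-D3(BJ)/def2-SVP in the gas phase.

The verdicts are taken item by item. On the new bond, the blind forecast of 2.10 Å for C4-C3 at the transition state came out 0.07 Å too short, which counts as a hit. On the place of the saddle point along the path, the blind forecast that the transition state would be late does not hold: this is a central transition state. On the energy, the blind forecast of 47.0 kcal/mol for the barrier in electronic energy above the minimum at the reactant end of the path at ωB97M-V/def2-TZVP//B3LYP-D3(BJ)/def2-SVP in the gas phase came out 2.8 kcal/mol too low.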